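`CCC[CH2:1][c:3]1[n:5][o:8][c:7](=O)[o:2]1`

A straight butyl chain sits on ring carbon C3 of the reactant `CCC[CH2:1][c:3]1[n:5][o:8][c:7](=O)[o:2]1`, joined through its methylene carbon C1. C3 stands between N5 and O2 in a five-membered ring of C3, N5, O8, C7 and O2. C7, the other ring carbon, bears an exocyclic carbonyl oxygen and stands between the two ring oxygens O8 and O2. N5 carries no substituent and is bonded to C3 and O8. The step as drawn is `CCC[CH2:1][c:3]1[n:5][o:8][c:7](=O)[o:2]1>>CCC[CH2:1][N:5]=[C:3]=[O:2].O=[C:7]=[O:8]`. The step drawn here, read from left to right, is a loss of carbon dioxide from a dioxazolone to an isocyanate (the Lossen type). Three bonds break in this step. C1-C3 is the bond that holds the chain on the ring; N5-O8 and C7-O2 are bonds of the ring itself. One bond forms: C1-N5, between the methylene carbon and the ring nitrogen. The chain thus passes from C3 to the adjacent ring atom N5. With N5-O8 and C7-O2 broken, the ring is open at two places and falls into two fragments: C3, N5 and O2 in one; C7, O8 and the carbonyl oxygen in the other. C3-O2 rises to a double bond, and O8-C7 rises to a double bond. C3 keeps its bond to N5 and now bears no carbon substituent, which leaves it with two double bonds, to N5 and to O2, in `CCC[CH2:1][N:5]=[C:3]=[O:2]`, where N5 bears the butyl chain. C7 bears two double bonds to oxygen in `O=[C:7]=[O:8]`, one of them to O8, and carries no other atom. Both barriers are electronic energies in the gas phase, counted from the reactant at its lowest located minimum, on geometries from B3LYP-D3(BJ)/def2-SVP. -0.3 kcal/mol: by so much this step's barrier moves from B3LYP/def2-SVP, 38.6 kcal/mol, to B3LYP-D3(BJ)/def2-SVP, 38.3 kcal/mol. For that change the class's median is -0.3 kcal/mol over 132 steps computed alike; eight of ten lie between -0.5 kcal/mol and -0.1 kcal/mol; this step lies inside that span. What to allow for on a next step of this class computed alike: 0.2 kcal/mol around the barrier at B3LYP/def2-SVP with the class's median added, as in eight of ten or more of these steps. Held against this step: the sum, 38.3 kcal/mol, lies 0.0 kcal/mol from the barrier at B3LYP-D3(BJ)/def2-SVP, 38.3 kcal/mol: inside the allowance.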